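`C=[C:2](C)[O:1][NH:4][N:3]=[O:6]`

C2-N3 to make and C2-O1 to break: those are the two bonds to look for in `C=[C:2](C)[O:1][NH:4][N:3]=[O:6]>>C=[C:2](C)[N+:3](=[O:6])[NH:4][O-:1]`. The steps classed with this one are steps that start from one molecule, taken from two public data sets and computed anew; they share one pattern of bonds with it: a carbon-nitrogen bond forms and a carbon-oxygen bond breaks. Of a structure only the changing bonds, and which of them have an atom in common, decide on membership; 10 non-hydrogen atoms is the largest member's size.

The reactant is a single open chain with no formal charges, an isopropenyl group at one end and a nitroso group at the other. C2 is the inner carbon of the isopropenyl group: it has a double bond to a terminal methylene carbon, a methyl group, and a single bond to O1. O1 has two single bonds, to C2 and to N4. N4 bears one hydrogen and links O1 to N3. N3 is the nitrogen of the nitroso group, double-bonded to O6. Along the chain, O1 and N4 lie between C2 and N3, and the bond that has to form joins the two ends of this stretch. The new bond C2-N3 puts the isopropenyl group on N3, which now bears that group, O6 and N4 and a formal positive charge. C2-O1 is lost, and O1, now bonded to N4 alone, bears a formal negative charge.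

Both barriers are electronic energies in the gas phase, counted from the minimum at the reactant end of the path, on geometries from B3LYP-D3(BJ)/def2-SVP. This step's barrier reads 49.1 kcal/mol at B3LYP-D3(BJ)/def2-SVP and 55.2 kcal/mol at ωB97M-V/def2-TZVP, a move by +6.1 kcal/mol. That move has a median of -0.6 kcal/mol in its class (120 steps computed alike) and runs from -2.1 kcal/mol to +3.6 kcal/mol in eight of ten: this step lies over the upper end of that span. The class moves by -0.6 kcal/mol in the median, by less than its allowance; on a single step the median may help or not; for a next step of this class computed alike, add the class's median to its barrier at B3LYP-D3(BJ)/def2-SVP and allow 4.2 kcal/mol either way for the barrier at ωB97M-V/def2-TZVP: eight of ten or more of the counted steps lay inside. With nothing added this step's barrier at B3LYP-D3(BJ)/def2-SVP lies 6.1 kcal/mol from the one at ωB97M-V/def2-TZVP; the class's median brings it to 48.5 kcal/mol, which is 6.7 kcal/mol off: outside the allowance; for this one step adding the median widens the miss. This step belongs to the 120 steps counted.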